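On seeing `[O:5]=[CH:4][O:6][CH2:8][CH2:1]C(F)(F)F`, the forecaster thought of an elimination through a ring. The carbonyl oxygen O5 of the formate group can reach the hydrogen H1 on C1, the carbon that bears the trifluoromethyl group. As drawn, H1-O5 forms, H1-C1 breaks and C8-O6 breaks, and the products are `O=CO` and `C=CC(F)(F)F`. The reacting atoms close a ring of six at the transition state.

The forecaster reasoned that the trifluoromethyl group would pull electrons away from C1 and make H1 easier to hand over to O5. It reasoned also that the same group would work against any positive charge gathering at C8 while the carbon-oxygen bond loosens. The forecaster assumed that the carbon-oxygen bond would run ahead of the hydrogen transfer, so that this charge would matter. The two effects were expected to offset each other in part, and the barrier was expected to lie near the usual range for gas-phase eliminations of this kind. For the geometry, the forecaster pictured a carbon-oxygen bond that would be well stretched and a carbon-hydrogen bond at C1 that would be elongated but still partly intact. The forecaster judged that the products would lie above the ester in energy and that every reacting bond would be partly made or partly unmade at the saddle point. From this the forecaster concluded that the transition state would be central.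

The calculation can be taken up with the geometry, one bond at a time. The carbon-hydrogen bond starts with H1-C1 measuring 1.10 Å at the reactant end of the path. The optimised saddle point has H1-C1 measuring 1.42 Å at the transition state. For this distance, the forecast of 1.35 Å for H1-C1 was 0.07 Å too short, which counts as a hit. The partner of that bond in the hydrogen transfer is the contact to the carbonyl oxygen, and the same structure shows H1-O5 measuring 1.20 Å; the path ends with H1-O5 measuring 0.98 Å at the product end of the path.

The other bond to be given up joins the methylene carbon to the alkoxy oxygen. In the ester the computed geometry has C8-O6 measuring 1.43 Å at the reactant end of the path, and the saddle point has C8-O6 measuring 1.88 Å at the transition state. The forecast of 1.95 Å for C8-O6 was 0.07 Å too long, which counts as a hit.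

Lengths of different kinds of bond are awkward to set side by side, and bond orders offer a common scale; by bond order is meant the Wiberg bond order in the IAO basis, by charge the IAO charge, at B3LYP-D3(BJ)/def2-SVP. On that scale the saddle point carries a bond order of 0.38 for H1-C1 at the transition state and a bond order of 0.46 for C8-O6. The formate group takes part as well, with a bond order of 1.49 for O6-C4 and a bond order of 1.44 for C4-O5, while the carbon-carbon bond of the coming alkene shows a bond order of 1.32 for C1-C8. As to the form of the path, the path runs in one stage.

How high does this saddle point lie? A convention is needed before any energy is quoted: energies are given in free energy (low modes after Grimme, 1 M) at ωB97X-D/def2-SVP//B3LYP-D3(BJ)/def2-SVP in the gas phase, unless something else is named, and a barrier is counted from the minimum at the reactant end of the path. The products come out with a reaction energy of 15.3 kcal/mol in free energy (low modes after Grimme, 1 M) between the minima at the two ends of the path at ωB97X-D/def2-SVP//B3LYP-D3(BJ)/def2-SVP in the gas phase. The climb from the ester to the six-membered ring amounts to a 46.6 kcal/mol barrier in free energy (low modes after Grimme, 1 M) above the minimum at the reactant end of the path at ωB97X-D/def2-SVP//B3LYP-D3(BJ)/def2-SVP in the gas phase. Regarding that height, the blind forecast of 46.0 kcal/mol for the barrier in free energy (low modes after Grimme, 1 M) above the minimum at the reactant end of the path at ωB97X-D/def2-SVP//B3LYP-D3(BJ)/def2-SVP in the gas phase was 0.6 kcal/mol too low, which counts as a hit.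

What remains is the place of the saddle point between the two ends of the path. Expressed as progress of each bond, H1-C1 has made 60% of its change in bond order at the transition state, and C8-O6 has made 51% of its change in bond order. For the new bond to oxygen, H1-O5 has made 55% of its change in bond order. By this measure, the forecaster's assumption that the carbon-oxygen bond would run ahead of the hydrogen transfer does not hold. In the calculation, on average the three forming and breaking bonds stand at 55% of their change in bond order. On the question of position, the blind forecast that the transition state would be central holds: the saddle point is central.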